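The dipole `C[N+:9](=[CH2:3])[CH2-:5]` is a chain of three atoms. Its middle atom N9 carries a methyl group and the formal positive charge. Its two ends, C3 and C5, are methylene carbons: C3 is drawn double-bonded to N9, and C5 is drawn with the formal negative charge. Apart from N9, these two ends hold hydrogens alone. The alkene `CO/[CH:2]=[CH:7]/C` has two different ends: C2 carries a methoxy group through its oxygen, C7 carries a methyl group, each of the two has one hydrogen, and the two groups are drawn trans across C7-C2.

The drawn reaction links these atoms in one way: `C[N+:9](=[CH2:3])[CH2-:5].CO/[CH:2]=[CH:7]/C>>CO[C@@H:2]1[CH2:5][N:9](C)[CH2:3][C@H:7]1C`. Two bonds form, C3-C7 and C5-C2. C7-C2 drops to a single bond, and C3-N9 drops to a single bond as well. The formal charges are gone from the product, and N9 is a neutral ring nitrogen that keeps its methyl group. The drawn ring has five members, running N9, C3, C7, C2, C5, with the methoxy group on C2 and the methyl group on the neighbouring carbon C7.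

Where is the fork, if both routes make the same bonds? It lies in the name of the transition state. Path 1 goes through an endo transition state and ends in `CO[C@@H]1CN(C)C[C@H]1C`. Endo and exo go by the alkene's methyl group here, and not by its ether group. Path 2 goes through an exo transition state and ends in `CO[C@H]1CN(C)C[C@@H]1C`, drawn with its labels as `C[N+:9](=[CH2:3])[CH2-:5].CO/[CH:2]=[CH:7]/C>>CO[C@H:2]1[CH2:5][N:9](C)[CH2:3][C@@H:7]1C`. C2 and C7 are stereocentres in both products, and each has the opposite handedness from one drawn product to the other. The two are mirror images, and the hand drawn is arbitrary: each path gives both.

By bond order is meant the Wiberg bond order in the IAO basis, by charge the IAO charge, at B3LYP-D3(BJ)/def2-SVP. Three questions stand open. How far has each new bond come at each transition state? How high is each barrier? And in what do the two transition states differ?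

Take path 1 and its endo transition state, where the reacting atoms form a ring of five atoms. Does one of the new bonds, C3-C7 or C5-C2, stand out there? In the calculation, C3-C7 and C5-C2 are about equally far along at the transition state of path 1.

Path 2 and its exo transition state put the same question to the same pair of bonds. Here too the optimised structure gives a clear answer: C3-C7 and C5-C2 are about equally far along at the transition state of path 2.

And where do these two saddle points stand on the way from the separated molecules to the ring? The transition state is early in both paths.

Next comes the height of each barrier. What follows is electronic energy at ωB97M-V/def2-TZVP on geometries from B3LYP-D3(BJ)/def2-SVP in the gas phase, with each barrier counted from the separated molecules, wherever nothing else is named. Both paths start from the same dipole and the same alkene, and in the calculation the barrier in electronic energy above the separated molecules at ωB97M-V/def2-TZVP//B3LYP-D3(BJ)/def2-SVP in the gas phase on path 2, 3.0 kcal/mol, and that on path 1, 4.0 kcal/mol, are about the same. Expressed as a gap, the barrier in electronic energy above the separated molecules at ωB97M-V/def2-TZVP//B3LYP-D3(BJ)/def2-SVP in the gas phase of path 1 and that of path 2 lie 1.0 kcal/mol apart, which counts as about the same. On the choice between the endo and the exo transition state, path 2 and path 1 lie too close to name a winner.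

What sets the two transition states apart? A good part of the comparison can be placed at once: the two paths are about the same in the mean share of their change in bond order that the two forming bonds have made, the charge on C3, the charge on C7 and the charge on C2, all at the transition state.

How even is the growth of the two new bonds on each path? The synchronicity at the transition state of path 2, 0.99, is larger than that at the transition state of path 1, 0.93.

One atom remains to be read, the end of the dipole that is drawn with the negative charge. The calculation places C5 with a charge of -0.35 e at the transition state of path 1 beside C5 with a charge of -0.33 e at the transition state of path 2.

Then the two drawn rings. How much energy lies between each ring and its starting molecules? The reaction energy in electronic energy between the separate, relaxed molecules of the two sides at ωB97M-V/def2-TZVP//B3LYP-D3(BJ)/def2-SVP in the gas phase on path 2, -70.3 kcal/mol, and that on path 1, -70.5 kcal/mol, are about the same. Since mirror images have the same energy, the small gap can only come from the conformers computed.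

One comparison remains, that of the two barriers by the method that produced the geometries. The barrier in electronic energy above the separated molecules at B3LYP-D3(BJ)/def2-SVP in the gas phase on path 1, 0.8 kcal/mol, is higher than that on path 2, -0.5 kcal/mol.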